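Reading off the drawing: the groups on the reacting atoms come straight from `FC(F)(F)[C:2]1=[C:8](c2ccccc2)[CH2:5][N:3]=[N:1][CH2:7]1>>FC(F)(F)[C:2]([C:8](c1ccccc1)=[CH2:5])=[CH2:7].[N:3]#[N:1]`. The reactant `FC(F)(F)[C:2]1=[C:8](c2ccccc2)[CH2:5][N:3]=[N:1][CH2:7]1` is a six-membered ring. The trifluoromethyl group sits on C2 and the phenyl group on C8, the two carbons of the ring double bond. C7 is the neighbour of C2 and C5 the neighbour of C8, and these two methylene carbons hold the azo nitrogens, C7 on N1 and C5 on N3. As drawn, C5-N3 and C7-N1 break, dinitrogen leaves, C2-C8 drops from a double to a single bond, and the methylene carbons become the terminal carbons of the diene `C=C(C(=C)C(F)(F)F)c1ccccc1`.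

As drawn, from left to right, this step is a retro-Diels-Alder loss of dinitrogen from a 3,6-dihydropyridazine to a diene.

The forecaster reasoned that the azo unit would go to a nitrogen-nitrogen triple bond and that two weak carbon-nitrogen single bonds would be traded for two new carbon-carbon pi bonds. It expected the conjugated diene and its phenyl ring to add to that driving force. The forecaster pictured a single pericyclic motion with the strong product bonds already partly developed. It reasoned that the phenyl group would help delocalise the developing pi system and that the trifluoromethyl group would have little effect.

Convention for everything below: barriers are counted from the reactant at its lowest located minimum; unless something else is named they are given in electronic energy, in the gas phase, at ωB97M-V/def2-TZVP//B3LYP-D3(BJ)/def2-SVP. The saddle point comes out with a barrier of 13.3 kcal/mol in electronic energy above the reactant at its lowest located minimum at ωB97M-V/def2-TZVP//B3LYP-D3(BJ)/def2-SVP in the gas phase. The blind forecast of 32.0 kcal/mol for the barrier in electronic energy above the reactant at its lowest located minimum at ωB97M-V/def2-TZVP//B3LYP-D3(BJ)/def2-SVP in the gas phase was 18.7 kcal/mol too high.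

Now the ladder of energy kinds. The next rung holds a barrier of 11.4 kcal/mol in electronic energy with zero-point energy above the reactant at its lowest located minimum at ωB97M-V/def2-TZVP//B3LYP-D3(BJ)/def2-SVP in the gas phase. Then comes a barrier of 11.6 kcal/mol in enthalpy above the reactant at its lowest located minimum at ωB97M-V/def2-TZVP//B3LYP-D3(BJ)/def2-SVP in the gas phase. Free energy enters with a barrier of 11.1 kcal/mol in free energy (harmonic, 1 atm) above the reactant at its lowest located minimum at ωB97M-V/def2-TZVP//B3LYP-D3(BJ)/def2-SVP in the gas phase. Treating the low modes differently gives a barrier of 11.2 kcal/mol in free energy (low modes after Grimme, 1 atm) above the reactant at its lowest located minimum at ωB97M-V/def2-TZVP//B3LYP-D3(BJ)/def2-SVP in the gas phase. The standard state of a free energy for a dissolved species is the reference concentration at which that species is counted. Switching the standard state gives a barrier of 11.1 kcal/mol in free energy (harmonic, 1 M) above the reactant at its lowest located minimum at ωB97M-V/def2-TZVP//B3LYP-D3(BJ)/def2-SVP in the gas phase. Both switches at once give a barrier of 11.2 kcal/mol in free energy (low modes after Grimme, 1 M) above the reactant at its lowest located minimum at ωB97M-V/def2-TZVP//B3LYP-D3(BJ)/def2-SVP in the gas phase.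

Next, the method. Keeping the structures of the saddle point and of the minima on both sides as B3LYP-D3(BJ)/def2-SVP gave them, the barrier in electronic energy above the reactant at its lowest located minimum in the gas phase is 10.9 kcal/mol at B3LYP-D3(BJ)/def2-SVP, 10.5 kcal/mol at B3LYP/6-31G(d), 15.0 kcal/mol at PBE0-D3(BJ)/def2-SVP, 14.4 kcal/mol at ωB97X-D/def2-TZVP and 13.3 kcal/mol at ωB97M-V/def2-TZVP. Three shifts are worth keeping in these notes. Set against B3LYP-D3(BJ)/def2-SVP, B3LYP/6-31G(d)//B3LYP-D3(BJ)/def2-SVP moves the barrier, counted from the reactant at its lowest located minimum, by 0.4 kcal/mol, which counts as about the same, both in electronic energy in the gas phase. Next, set against B3LYP-D3(BJ)/def2-SVP, PBE0-D3(BJ)/def2-SVP//B3LYP-D3(BJ)/def2-SVP raises the barrier, counted from the reactant at its lowest located minimum, by 4.1 kcal/mol, both in electronic energy in the gas phase. Also, set against B3LYP-D3(BJ)/def2-SVP, ωB97X-D/def2-TZVP//B3LYP-D3(BJ)/def2-SVP raises the barrier, counted from the reactant at its lowest located minimum, by 3.5 kcal/mol, both in electronic energy in the gas phase.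

Continuum solvent comes last. Going from the gas phase to the SMD (solvation model based on density) continuum model of toluene at B3LYP-D3(BJ)/def2-SVP, in electronic energy, raises the barrier, counted from the reactant at its lowest located minimum, by 1.6 kcal/mol. Then, going from the gas phase to a conductor-like polarizable continuum model of acetonitrile at B3LYP-D3(BJ)/def2-SVP, in electronic energy, raises the barrier, counted from the reactant at its lowest located minimum, by 1.8 kcal/mol. Finally, going from the gas phase to the SMD (solvation model based on density) continuum model of acetonitrile at B3LYP-D3(BJ)/def2-SVP, in electronic energy, raises the barrier, counted from the reactant at its lowest located minimum, by 2.7 kcal/mol.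

Now where the step leads. The path ends at a reaction energy of -36.6 kcal/mol in electronic energy between the minima at the two ends of the path at ωB97M-V/def2-TZVP//B3LYP-D3(BJ)/def2-SVP in the gas phase. The geometry's own method has a reaction energy of -31.0 kcal/mol in electronic energy between the minima at the two ends of the path at B3LYP-D3(BJ)/def2-SVP in the gas phase. The separated products come to a reaction energy of -35.8 kcal/mol in electronic energy between the separate, relaxed molecules of the two sides at ωB97M-V/def2-TZVP//B3LYP-D3(BJ)/def2-SVP in the gas phase. The blind forecast of -45.0 kcal/mol for the reaction energy in electronic energy between the separate, relaxed molecules of the two sides at ωB97M-V/def2-TZVP//B3LYP-D3(BJ)/def2-SVP in the gas phase was 9.2 kcal/mol too low.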